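`CC(=O)[C:7]#[N+:3][O-:9].CS/[CH:1]=[CH:8]/C`

Five atoms carry the change: C7, N3 and O9 of `CC(=O)[C:7]#[N+:3][O-:9]` and the two alkene carbons C1 and C8 of `CS/[CH:1]=[CH:8]/C`. At the saddle point these reacting atoms form a ring of five.

What do the drawn structures say about the bonds? C7 bears the acetyl group and is drawn with a triple bond to N3, which holds a positive formal charge; O9 holds the negative one. C1 bears the methylthio group and C8 a methyl group. In the product `CS[C@H:1]1[O:9][N:3]=[C:7](C(C)=O)[C@@H:8]1C` the bond C7-C8 forms and the bond O9-C1 forms. C7-N3 drops to a double bond, and C8-C1 drops to a single bond. Both formal charges are gone in the product as drawn.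

Where were the geometries found? The saddle point and the minima on both sides were optimised at B3LYP-D3(BJ)/def2-SVP, and each other level is a single point on those structures. For the energies, the level is B3LYP-D3(BJ)/def2-SVP in the gas phase and the energies are given in electronic energy, unless something else is named; a barrier is counted from the separated molecules.

How high is the saddle point at the geometry's own level? The optimised structures yield a 1.6 kcal/mol barrier in electronic energy above the separated molecules at B3LYP-D3(BJ)/def2-SVP in the gas phase.

What do the other levels make of the same climb? With the same basis set, the calculation finds a 2.4 kcal/mol barrier in electronic energy above the separated molecules at PBE0-D3(BJ)/def2-SVP//B3LYP-D3(BJ)/def2-SVP in the gas phase. Next comes a 4.5 kcal/mol barrier in electronic energy above the separated molecules at PBE0-D3(BJ)/def2-TZVP//B3LYP-D3(BJ)/def2-SVP in the gas phase. A third family of levels enters with a 5.7 kcal/mol barrier in electronic energy above the separated molecules at M06-2X/6-31G(d)//B3LYP-D3(BJ)/def2-SVP in the gas phase. Its companion has a 6.4 kcal/mol barrier in electronic energy above the separated molecules at M06-2X/6-311+G(d,p)//B3LYP-D3(BJ)/def2-SVP in the gas phase. The list of barriers closes with a 7.5 kcal/mol barrier in electronic energy above the separated molecules at ωB97M-V/def2-TZVP//B3LYP-D3(BJ)/def2-SVP in the gas phase.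

How much energy separates the two sides of the step? The geometry's own level has a -48.0 kcal/mol reaction energy in electronic energy between the separate, relaxed molecules of the two sides at B3LYP-D3(BJ)/def2-SVP in the gas phase. Then come a -54.3 kcal/mol reaction energy in electronic energy between the separate, relaxed molecules of the two sides at PBE0-D3(BJ)/def2-SVP//B3LYP-D3(BJ)/def2-SVP in the gas phase and a -51.3 kcal/mol reaction energy in electronic energy between the separate, relaxed molecules of the two sides at PBE0-D3(BJ)/def2-TZVP//B3LYP-D3(BJ)/def2-SVP in the gas phase. The next pair is a -58.8 kcal/mol reaction energy in electronic energy between the separate, relaxed molecules of the two sides at M06-2X/6-31G(d)//B3LYP-D3(BJ)/def2-SVP in the gas phase and a -55.2 kcal/mol reaction energy in electronic energy between the separate, relaxed molecules of the two sides at M06-2X/6-311+G(d,p)//B3LYP-D3(BJ)/def2-SVP in the gas phase. The remaining single point has a -55.3 kcal/mol reaction energy in electronic energy between the separate, relaxed molecules of the two sides at ωB97M-V/def2-TZVP//B3LYP-D3(BJ)/def2-SVP in the gas phase.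

Which way, and by how much, does each barrier differ from that of the geometry's own level? In electronic energy in the gas phase, the change from B3LYP-D3(BJ)/def2-SVP to PBE0-D3(BJ)/def2-SVP//B3LYP-D3(BJ)/def2-SVP moves the barrier, counted from the separated molecules, by 0.9 kcal/mol, which counts as about the same. In electronic energy in the gas phase, the change from B3LYP-D3(BJ)/def2-SVP to PBE0-D3(BJ)/def2-TZVP//B3LYP-D3(BJ)/def2-SVP raises the barrier, counted from the separated molecules, by 2.9 kcal/mol. In electronic energy in the gas phase, the change from B3LYP-D3(BJ)/def2-SVP to M06-2X/6-31G(d)//B3LYP-D3(BJ)/def2-SVP raises the barrier, counted from the separated molecules, by 4.1 kcal/mol. In electronic energy in the gas phase, the change from B3LYP-D3(BJ)/def2-SVP to M06-2X/6-311+G(d,p)//B3LYP-D3(BJ)/def2-SVP raises the barrier, counted from the separated molecules, by 4.8 kcal/mol. In electronic energy in the gas phase, the change from B3LYP-D3(BJ)/def2-SVP to ωB97M-V/def2-TZVP//B3LYP-D3(BJ)/def2-SVP raises the barrier, counted from the separated molecules, by 5.9 kcal/mol.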